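I start at the reactant end, where every bond stands as drawn. The whole step is `C1COC([C:7]#[N+:5][S-:1])O1.FC(F)(F)[C:8]#[N:9]>>FC(F)(F)[c:8]1[s:1][n:5][c:7](C2OCCO2)[n:9]1`. I read the left side of it now, one molecule at a time.

One molecule is `C1COC([C:7]#[N+:5][S-:1])O1`. Its reacting chain runs S1, N5, C7. S1 carries a formal minus charge and N5 a formal plus charge. C7-N5 is drawn triple. C7 also carries a ring. That ring has five members, two of them oxygen. It is joined to C7 through its carbon between the two oxygens, and it is drawn alike on both sides.

The other molecule is `FC(F)(F)[C:8]#[N:9]`. Here C8 is triple-bonded to N9, and C8 also carries the trifluoromethyl group. That settles the left side.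

Now the right side. The product is `FC(F)(F)[c:8]1[n:9][c:7](C2OCCO2)[n:5][s:1]1`. It holds a new five-membered ring. I walk round it atom by atom: S1, N5, C7, N9, C8, and back to S1. C7 ends up bonded to N5, N9 and the carbon of the old ring. C8 ends up bonded to S1, N9 and the trifluoromethyl group. So two bonds must form: C7-N9 and S1-C8. I commit to that pair. C7-N5 and N9-C8 are triple on the left and ring bonds on the right.

The step drawn here, read from left to right, is a 1,3-dipolar cycloaddition of a nitrile sulfide to a cyano group.

I have the atoms, so I fix my conventions next. Unless the sentence names something else, read every energy as electronic energy at B3LYP-D3(BJ)/def2-SVP in the gas phase and every barrier as measured from the complex of the two partners. Also, by bond order is meant the Wiberg bond order in the IAO basis.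

Where do C7 and N9 stand at the start, and where do S1 and C8 stand? At 2% of the stretch of the path in which the bonds change, the electronic energy at B3LYP-D3(BJ)/def2-SVP in the gas phase is 3.2 kcal/mol above the complex of the two partners, with C7-N9 at 2.61 Å (bond order 0.05), S1-C8 at 2.81 Å (0.12).

Where does the transition state lie? The transition state comes at 33% of the stretch of the path in which the bonds change.

How far have the bond changes come there? Judged by how far the bond changes have come at the transition state, 19% on average (under 40% early, over 60% late), the transition state is early; the per cent of the stretch says where it lies on the way, which is another measure.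

How high is that transition state? The climb comes out as a 5.9 kcal/mol barrier at B3LYP-D3(BJ)/def2-SVP in the gas phase, in electronic energy, above the complex of the two partners. Beside it stands a 7.4 kcal/mol barrier at ωB97M-V/def2-TZVP//B3LYP-D3(BJ)/def2-SVP in the gas phase, in electronic energy, above the complex of the two partners.

I turn once more to C7-N9 and S1-C8. At 75% of the stretch of the path in which the bonds change, the electronic energy at B3LYP-D3(BJ)/def2-SVP in the gas phase is 19.4 kcal/mol below the complex of the two partners, with C7-N9 at 1.66 Å (bond order 0.88), S1-C8 at 2.10 Å (0.82). The path goes on beyond the point at 75% of that stretch: the energy there is still 34.2 kcal/mol above the minimum at the product end of the path. The calculation gives a -53.6 kcal/mol reaction energy at B3LYP-D3(BJ)/def2-SVP in the gas phase, in electronic energy, between the minima at the two ends of the path.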